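Which bonds change in the step `Br[c:2]1nc[cH:1][n:4][n:8]1.CC(C)(C1CC1)[C:9]#[CH:7]>>CC(C)(C1CC1)[c:9]1[cH:1]cn[c:2](Br)[cH:7]1.[N:4]#[N:8]`, in what order do they change, and how high is its barrier?

The ring of `Br[c:2]1nc[cH:1][n:4][n:8]1` is six-membered and holds three nitrogen atoms. C2 carries the bromine atom and is bonded to N8 and to the third ring nitrogen. C1 carries a hydrogen atom and is bonded to N4 and to the remaining ring carbon. N4 and N8 are bonded to each other, and C2 and C1 are linked on one side through this pair and on the other through the remaining two ring atoms. In the alkyne `[CH:7]#[C:9]C(C)(C)C1CC1`, C7 is the terminal carbon and carries a hydrogen atom, while C9 carries a quaternary carbon with two methyl groups and a cyclopropyl ring. As drawn, C2-C7 and C1-C9 are the new bonds, and C2-N8 and N4-C1 break. N4 and N8 leave as dinitrogen, `N#N`, and the new ring of `CC(C)([c:9]1[cH:1]cn[c:2](Br)[cH:7]1)C1CC1` holds one nitrogen atom, with the bromine atom on C2 and the quaternary carbon on C9.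

The step drawn here, read from left to right, is a Diels-Alder reaction of a triazine or pyridazine with an alkyne in which dinitrogen leaves in the same kinetic step. From the saddle point the path followed at this level leads down to the aromatic ring and dinitrogen and passes the bicyclic adduct's geometry without stopping at a minimum.

For the energies in this answer, here the level is B3LYP-D3(BJ)/def2-SVP in the gas phase, energies are told in electronic energy and a barrier is measured from the complex of the two partners, save where something else is named. Throughout, charges are IAO charges and bond orders are Wiberg bond orders in the IAO basis.

Where does the transition state lie? The transition state comes at 15% of the stretch of the path in which the bonds change. The atoms to watch are C2 and C7 on one side and C1 and C9 on the other: at 15% of the stretch of the path in which the bonds change, the electronic energy at B3LYP-D3(BJ)/def2-SVP in the gas phase is 27.1 kcal/mol above the complex of the two partners, with C2-C7 at 2.15 Å (bond order 0.35), C1-C9 at 2.19 Å (0.33), C2-N8 at 1.38 Å (1.22), N4-C1 at 1.38 Å (1.26).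

How high is the barrier? The calculation gives a barrier of 27.1 kcal/mol at B3LYP-D3(BJ)/def2-SVP in the gas phase, in electronic energy, above the complex of the two partners. Beside it stands a barrier of 27.7 kcal/mol at ωB97M-V/def2-TZVP//B3LYP-D3(BJ)/def2-SVP in the gas phase, in electronic energy, above the complex of the two partners.

How far have the bonds come at the transition state? Judged by how far the bond changes have come at the transition state, 20% on average (under 40% early, over 60% late), the transition state is early; the per cent of the stretch says where it lies on the way, which is another measure.

Do C2-C7 and C1-C9 change together or one after the other? Along the path C2-C7 and C1-C9 change together. C2-C7 and C1-C9 are about equally far along at the transition state.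

How do these two bonds stand against the two that break? Along the path C2-C7 changes before C2-N8, and along the path N4-C1 lags behind C1-C9.

At what point of the path is each bond half changed? C2-C7 is half changed at 26% of the stretch of the path in which the bonds change, and C1-C9 is half changed at 28% of that stretch. C2-N8 is half changed at 68% of that stretch, and N4-C1 is half changed at 70% of that stretch.

The path runs in two stages through a single transition state, with no minimum between them.

The bonds to look at now are C2-N8 and N4-C1: at 76% of the stretch of the path in which the bonds change, the electronic energy at B3LYP-D3(BJ)/def2-SVP in the gas phase is 25.0 kcal/mol below the complex of the two partners, with C2-C7 at 1.47 Å (bond order 1.11), C1-C9 at 1.48 Å (1.09), C2-N8 at 1.84 Å (0.52), N4-C1 at 1.75 Å (0.60).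

The point at 76% of that stretch is not the path's end: its energy stands 72.0 kcal/mol above the minimum at the product end of the path. The full path carries a -97.0 kcal/mol reaction energy at B3LYP-D3(BJ)/def2-SVP in the gas phase, in electronic energy, between the minima at the two ends of the path.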